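`Clc1ccc([CH:3]=[N+:5]=[N-:7])cc1.FC(F)(F)[C:6]#[CH:2]`

Two new bonds have to be made in this step, C3-C6 and N7-C2, and no bond has to be broken outright. The step as labelled is `Clc1ccc([CH:3]=[N+:5]=[N-:7])cc1.FC(F)(F)[C:6]#[CH:2]>>FC(F)(F)[C:6]1=[CH:2][N:7]=[N:5][C@H:3]1c1ccc(Cl)cc1`. The step drawn here, read from left to right, is a 1,3-dipolar cycloaddition of a diazo compound to an alkyne.

In `Clc1ccc([CH:3]=[N+:5]=[N-:7])cc1` the carbon C3 carries one hydrogen and the chlorophenyl ring and is bonded to N5, and N5 is bonded to the terminal nitrogen N7; N5 bears the formal positive charge and N7 the formal negative charge. In `FC(F)(F)[C:6]#[CH:2]` the triple bond C6-C2 joins C6, which carries the trifluoromethyl group, to C2, which carries the hydrogen. The labels pair the ends: C3 is to be bonded to C6, and N7 to C2, so a chain of three atoms and a pair of two atoms are linked at both ends. The product `FC(F)(F)[C:6]1=[CH:2][N:7]=[N:5][C@H:3]1c1ccc(Cl)cc1` holds a five-membered ring. Going round it one meets C3, C6, C2, N7 and N5. C3 keeps its hydrogen and its chlorophenyl ring, and C6 keeps the trifluoromethyl group. C3-N5, a double bond in the diazo compound, drops to a single bond. C6-C2 is a double bond in the product. N7-N5 is drawn as a double bond on both sides of the arrow.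

Several things are open. How high is the barrier? Where along the path does the transition state lie? Do C3-C6 and N7-C2 change together or one after the other? And in how many stages does the path run?

What follows is electronic energy at B3LYP-D3(BJ)/def2-SVP in the gas phase wherever nothing else is named, with each barrier counted from the complex of the two partners. Bond orders are Wiberg bond orders in the IAO basis.

Reading the path means watching two distances with their bond orders, the gap between C3 and C6 and the gap between N7 and C2. In the calculation, at 4% of the stretch of the path in which the bonds change the electronic energy at B3LYP-D3(BJ)/def2-SVP in the gas phase is 7.3 kcal/mol above the complex of the two partners, with C3-C6 at 2.63 Å (bond order 0.07), N7-C2 at 2.60 Å (0.07). The next thing to look for is the highest point of the climb. On the computed path, the transition state comes at 34% of the stretch of the path in which the bonds change, and judged by how far the bond changes have come, the transition state is early. The calculation puts the climb to this saddle point at a barrier of 13.1 kcal/mol in electronic energy above the complex of the two partners at B3LYP-D3(BJ)/def2-SVP in the gas phase. Beside it stands a barrier of 15.1 kcal/mol in electronic energy above the complex of the two partners at ωB97M-V/def2-TZVP//B3LYP-D3(BJ)/def2-SVP in the gas phase.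

The two new bonds can now be set against each other at this same saddle point. At the transition state, C3-C6 and N7-C2 are about equally far along. Each bond also has its own midpoint of change somewhere in the stretch, and the place of that midpoint is the next thing to read. C3-C6 is half changed at 50% of the stretch of the path in which the bonds change, and N7-C2 is half changed at 55% of that stretch. The profile as a whole has a shape of its own to read. The path runs in one stage.

The same two distances come up once more at the close of the stretch. At 98% of the stretch of the path in which the bonds change the electronic energy at B3LYP-D3(BJ)/def2-SVP in the gas phase is 36.8 kcal/mol below the complex of the two partners, with C3-C6 at 1.57 Å (bond order 0.95), N7-C2 at 1.55 Å (1.00). The point at 98% of that stretch is not the path's end: its energy stands 10.8 kcal/mol above the minimum at the product end of the path. The calculation gives a -47.6 kcal/mol reaction energy in electronic energy between the minima at the two ends of the path at B3LYP-D3(BJ)/def2-SVP in the gas phase.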